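Which bonds must be made and broken in the step `CC(C)C[C@@H:5]([CH:1]=[CH2:2])[N+:6](C)(C)[O-:8]>>CC(C)C/[CH:5]=[CH:1]\[CH2:2][O:8][N:6](C)C`, and what barrier does the calculation give for it?

The step drawn here, read from left to right, is a [2,3]-Meisenheimer rearrangement of an allylic amine oxide.

C2-O8 has to be made and C5-N6 has to be broken. The reactant, `[CH2:2]=[CH:1][C@H:5](CC(C)C)[N+:6](C)(C)[O-:8]`, is an amine oxide. Its nitrogen N6 carries a formal positive charge and bears two methyl groups, the oxygen O8, which carries a formal negative charge, and C5. C5 is a stereocentre, drawn with one defined configuration, and besides N6 it bears a hydrogen, an isobutyl group and a vinyl group made up of C1 and C2, with C2 as the methylene end. O8 and C2 are the two ends of the new bond. C2-C1 drops to a single bond, and C1-C5 rises to a double bond. The product, `CC(C)C/[CH:5]=[CH:1]\[CH2:2][O:8][N:6](C)C`, has no formal charges. In it, C2 is a methylene joined to O8, and O8 links C2 to N6. C5 is an alkene carbon bearing a hydrogen and the isobutyl group, and it is no stereocentre. The double bond is drawn Z, with the isobutyl group and C2 on the same side.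

The zero of every barrier is the reactant at its lowest located minimum; the barriers told here are electronic energies, all at B3LYP-D3(BJ)/def2-SVP; the geometries are those optimised in the gas phase, and a solvent model enters by single-point energies on them. This step's barrier is 18.2 kcal/mol in a conductor-like polarizable continuum model of acetonitrile and 16.6 kcal/mol in the SMD (solvation model based on density) continuum model of acetonitrile: the change of model shifts the barrier by -1.6 kcal/mol. Among the steps counted for the class, 43 in all, the same change of model shifts the barrier by -1.0 kcal/mol in the median, and by -1.5 kcal/mol to -0.8 kcal/mol in eight of ten; this step, itself counted, lies below that span. If a further step of this class is in question, take 1.0 kcal/mol off its barrier in the conductor-like model of acetonitrile to estimate the one in the SMD model of acetonitrile, the margin being 0.5 kcal/mol, the farthest that the span runs from its median; such a margin leaves each model's own error aside. Carried out on this step, the rule gives 18.2 kcal/mol less 1.0 kcal/mol, that is 17.2 kcal/mol; computed in the SMD model of acetonitrile, the barrier is 16.6 kcal/mol, a distance of 0.6 kcal/mol, outside the margin; with nothing taken off the gap would be 1.6 kcal/mol. On the same geometries the more reliable ωB97M-V/def2-TZVP puts this step's gas-phase barrier 11.3 kcal/mol higher than B3LYP-D3(BJ)/def2-SVP does.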